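Which groups sit on the reacting atoms? The step as drawn is `[CH:1]#[N+:3][CH2-:5].O=[N+]([O-])c1cccc([C:2]#[CH:7])c1>>O=[N+]([O-])c1cccc([C:2]2=[CH:7][CH2:5][N:3]=[CH:1]2)c1`.

As drawn, from left to right, this step is a 1,3-dipolar cycloaddition of a nitrile ylide to an alkyne.

What does the nitrile ylide carry? C1 bears one hydrogen and is joined by a triple bond to N3, which has the formal positive charge. N3 is joined by a single bond to C5, a methylene end with the formal negative charge. C1 and C5 are the two ends of this three-atom chain.

What does the alkyne carry? Its terminal carbon C7 bears one hydrogen. Its inner carbon C2 bears a benzene ring, and on that ring a nitro group stands meta to the alkyne.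

Which atoms pair up? The drawing joins C1 to C2 and C5 to C7, and two new bonds form: C1-C2 and C5-C7.

What is new in the product? A five-membered ring of C1, C2, C7, C5 and N3 closes. In it C2-C7 is drawn as a double bond, N3 is doubly bonded to C1, and C5 is a ring methylene. The formal charges on N3 and C5 are gone.

The geometries come from B3LYP-D3(BJ)/def2-SVP; the barriers, electronic energies in the gas phase, count from the separated molecules.

The barrier of this step: 5.5 kcal/mol at B3LYP-D3(BJ)/def2-SVP; 6.8 kcal/mol at B3LYP-D3(BJ)/def2-TZVP; the move, +1.3 kcal/mol.

In its class 415 steps are computed alike, median move +1.6 kcal/mol; eight of ten of those steps lie between +1.3 kcal/mol and +2.2 kcal/mol: this step lies at the lower edge of that span.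

The class's median added to the barrier at B3LYP-D3(BJ)/def2-SVP estimates the barrier at B3LYP-D3(BJ)/def2-TZVP for a next step computed alike, 0.6 kcal/mol being the allowance: for eight of ten or more of the counted steps the allowance was enough.

With nothing added this step's barriers at B3LYP-D3(BJ)/def2-SVP and at B3LYP-D3(BJ)/def2-TZVP lie 1.3 kcal/mol apart; with the median added the sum reads 7.1 kcal/mol and misses by 0.3 kcal/mol: within the allowance.

This step is one of the 415 steps counted.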